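`N/[CH:5]=[C:2](\O)[CH:9]=[O:1]`

In the step as drawn, an amino group sits on C5 and a hydroxyl group on C2, the carbon next to C9 and its aldehyde group: `N/[CH:5]=[C:2](\O)[CH:9]=[O:1]>>N[CH2:5][C:2](O)=[C:9]=[O:1]`. A class here gathers steps in which the same bonds change; in this step a carbon-hydrogen bond forms, a carbon-hydrogen bond breaks, a carbon-carbon single bond becomes a double bond and a carbon-carbon double bond becomes a single bond; its fellow members are steps that start from one molecule, from a public data set, recomputed here. The class takes in which changing bonds share an atom and leaves out all else in a structure; in size the members go up to 8 non-hydrogen atoms. The reactant is an open chain of three carbons and is at once an enamine and an enol, and its C2-C5 double bond carries nitrogen at one end and oxygen at the other. C5 bears the amino group and one hydrogen. C2 bears the hydroxyl group and is joined by a single bond to C9. C9 is the aldehyde carbon, with H9 and a double bond to O1. C5 and C9 are the two ends of the chain, and each is bonded to C2. H9 is the aldehyde hydrogen and changes partner between these two ends: the C9-H9 bond breaks and the C5-H9 bond forms. C2-C5 drops to a single bond, and C2-C9 rises to a double bond. At the saddle point, C5, C2, C9 and H9 form a ring of four atoms, with O1 outside it. The product is a ketene: C9 bears no hydrogen and carries two double bonds, one to C2 and one to O1, and C5 is now a methylene carbon bearing the amino group. The two barriers told here count from the minimum at the reactant end of the path; in this class one molecule passes through the saddle point; all at B3LYP-D3(BJ)/def2-SVP in the gas phase, the geometries and harmonic frequencies too. The zero-point energy is the vibrational energy left at absolute zero; the saddle point's share less the starting point's is added to the electronic barrier. This step's barrier goes from 67.7 kcal/mol in electronic energy to 63.8 kcal/mol with zero-point energy: by -3.9 kcal/mol. In the 194 steps counted for this class the median correction is -4.1 kcal/mol, four in five from -4.6 kcal/mol to -3.4 kcal/mol; this step's correction lies inside that range. To estimate a further step of this class, take 4.1 kcal/mol off its electronic barrier and expect to be within 0.7 kcal/mol, as for at least four in five counted steps. On this step the rule predicts 63.6 kcal/mol, the calculation finds 63.8 kcal/mol, 0.2 kcal/mol away, inside the margin.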